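Let us begin with the bonds, and you can check each one against the labels. The azide is `C[Si](C)(C)[N:8]=[N+:1]=[N-:2]`: N8 carries the trimethylsilyl group, N1 is the middle nitrogen, N2 is the terminal one. The alkyne is `Cl[C:3]#[CH:9]`: C3 bears the chlorine, C9 bears the hydrogen. Two new bonds join the ends of the azide to the two alkyne carbons, and a ring of five atoms closes.

Where is the fork? It lies in which carbon meets which nitrogen. On the substituted carbon at terminal nitrogen path, N8-C9 forms and N2-C3 forms, giving `C[Si](C)(C)[n:8]1[cH:9][c:3](Cl)[n:2][n:1]1`. On the substituted carbon at substituted nitrogen path, N8-C3 forms and N2-C9 forms, giving `C[Si](C)(C)n1nncc1Cl`. In the one product the chlorine and the silyl group sit on ring atoms that are apart, in the other on neighbouring ring atoms. You can read that off the drawings.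

That leaves you with several open questions. How long are the forming bonds at each saddle point? Does one new bond run ahead of its partner? How do the alkyne carbons differ in charge between the two arrangements? And how high is each barrier from the common starting point?

Take the geometry of the substituted carbon at terminal nitrogen path to start with, where the reacting atoms form a ring of five atoms. In the optimised structure, N8-C9 at the transition state of the substituted carbon at terminal nitrogen path, 2.15 Å, is shorter than N2-C3, 2.21 Å. Now turn to the other orientation, again with a ring of five reacting atoms. There, N8-C3 at the transition state of the substituted carbon at substituted nitrogen path, 2.14 Å, is shorter than N2-C9, 2.20 Å.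

Do lengths alone tell you how far a bond has come? For that you need a convention: by bond order is meant the Wiberg bond order in the IAO basis, by charge the IAO charge, at B3LYP-D3(BJ)/def2-SVP. On that footing, N8-C9 and N2-C3 are about equally far along at the transition state of the substituted carbon at terminal nitrogen path. Likewise, at the transition state of the substituted carbon at substituted nitrogen path, N8-C3 and N2-C9 are about equally far along. As for the place of the saddle points along the way, the transition state is early in both paths.

What about the charges? On the nitrogen side, the two paths are about the same in the charge on N8 and the charge on N2, all at the transition state. The carbons are where you look next. The substituted carbon at terminal nitrogen path shows C3 with a charge of -0.13 e at the transition state of the substituted carbon at terminal nitrogen path and C9 with a charge of -0.21 e. The substituted carbon at substituted nitrogen path shows C3 with a charge of -0.09 e at the transition state of the substituted carbon at substituted nitrogen path and C9 with a charge of -0.24 e.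

Now you are ready for energies, and a word on bookkeeping comes with them: unless something else is named, an energy here is an electronic energy at ωB97M-V/def2-TZVP on geometries from B3LYP-D3(BJ)/def2-SVP in the gas phase, and a barrier is counted from the separated molecules. What does ring closure release on each route? According to the calculation, the reaction energy in electronic energy between the separate, relaxed molecules of the two sides at ωB97M-V/def2-TZVP//B3LYP-D3(BJ)/def2-SVP in the gas phase on the substituted carbon at terminal nitrogen path, -72.3 kcal/mol, and that on the substituted carbon at substituted nitrogen path, -71.4 kcal/mol, are about the same.

And the barriers, which is the question you have been waiting for? Computed from the common zero, from the substituted carbon at terminal nitrogen path to the substituted carbon at substituted nitrogen path the barrier in electronic energy above the separated molecules at ωB97M-V/def2-TZVP//B3LYP-D3(BJ)/def2-SVP in the gas phase goes down by 1.1 kcal/mol, from 23.0 kcal/mol to 21.9 kcal/mol. The verdict comes with it: the substituted carbon at substituted nitrogen path is favoured over the substituted carbon at terminal nitrogen path, of the paths computed.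

One further check is open to you, namely the same comparison at the level that supplied the geometries. There, the barrier in electronic energy above the separated molecules at B3LYP-D3(BJ)/def2-SVP in the gas phase on the substituted carbon at substituted nitrogen path, 15.5 kcal/mol, is lower than that on the substituted carbon at terminal nitrogen path, 18.1 kcal/mol.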